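Methoxy member: `Clc1ccc([N:3]=[N+:5]=[N-:2])cc1.CO[CH:6]=[CH2:9]>>CO[C@H:6]1[N:3](c2ccc(Cl)cc2)[N:5]=[N:2][CH2:9]1`

Formyl member: `Clc1ccc([N:3]=[N+:5]=[N-:2])cc1.O=C[CH:6]=[CH2:9]>>O=C[C@@H:6]1[N:3](c2ccc(Cl)cc2)[N:5]=[N:2][CH2:9]1`

Read from left to right, both reactions drawn here are of one class: each is a 1,3-dipolar cycloaddition of an azide to an alkene.

The single change between the two drawings: the group on C6, a methoxy group in the methoxy member and a formyl group in the formyl member. The aryl azide is the same molecule in both. Its chain of three nitrogens runs N3, N5, N2, with N3 bonded to a benzene ring that has chlorine para to it; N5 has the formal plus charge, N2 the formal minus. The alkene in each member has the double bond C6-C9, with C9 a bare methylene end and C6 carrying one hydrogen and the varied group. In the methoxy member the group is attached to C6 through its oxygen, in the formyl member through its carbonyl carbon. Two bonds form in both reactions: N3-C6 and N2-C9. C6-C9 drops to a single bond, and so does N3-N5; no bond is drawn as breaking. The varied group sits directly on a reacting atom, C6, the carbon that gains the new bond to N3. Both products are five-membered rings of N3, N5, N2, C9 and C6, with a double bond drawn between N5 and N2 and the chlorophenyl ring on N3.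

Both members' barriers are counted from the separated molecules; gaps of 1.0 kcal/mol or less are left uncalled; no structure is optimised anew in the solvent model: the geometries are the gas-phase ones; the numbers compared are electronic energies at B3LYP-D3(BJ)/def2-SVP.

In the gas phase one finds a barrier of 12.5 kcal/mol for the methoxy member and of 11.4 kcal/mol for the formyl member: the formyl member has the lower one, by 1.1 kcal/mol.

For the methoxy member the barrier in a conductor-like polarizable continuum model of toluene is 12.9 kcal/mol, for the formyl member it is 12.2 kcal/mol; the gap, 0.7 kcal/mol, is too close to call.

Going from the gas phase to the conductor-like model of toluene, the barrier of the methoxy member moves by +0.4 kcal/mol, that of the formyl member by +0.8 kcal/mol: the gap (the formyl member's barrier less the methoxy member's) goes from -1.1 kcal/mol to -0.7 kcal/mol and so moves by 0.4 kcal/mol.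

For the 490 pairs counted in this class, which 505 reactions make up, a barrier's move has a median size of 0.8 kcal/mol, a gap's move one of 0.3 kcal/mol, and eight of ten gaps move by no more than 0.6 kcal/mol; where the gap is called in the gas phase, in 278 pairs, the order holds in the conductor-like model of toluene in 253, turns in none and is too close to call in 25; this pair is one of those counted.

When a further pair of the class is taken up, the gap in the conductor-like model of toluene is estimated as the gap in the gas phase, plus or minus 0.6 kcal/mol in eight cases of ten; a barrier by itself moves by 0.8 kcal/mol in the median, at least twice as far as a gap (0.3 kcal/mol); how true the continuum model is lies outside these numbers.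

The gap of this pair moves by 0.4 kcal/mol, which lies within the 0.6 kcal/mol of eight in ten; the pair's order, called in the gas phase, comes too close to call in the conductor-like model of toluene.

How often such an estimate holds was counted on some computed cases of the class; for further cases it may hold less often.

The gas-phase barriers are better taken from ωB97M-V/def2-TZVP, which on the same geometries gives 19.5 kcal/mol for the methoxy member and 18.2 kcal/mol for the formyl member.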